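`C[N+:4]([C-:3](OC(F)(F)F)[CH:8]=[CH2:6])=[CH2:2]>>C[N:4]1[C:3](OC(F)(F)F)=[CH:8][CH2:6][CH2:2]1`

`C[N+:4]([C-:3](c1ccccc1F)[CH:8]=[CH2:6])=[CH2:2]>>C[N:4]1[C:3](c2ccccc2F)=[CH:8][CH2:6][CH2:2]1`

The pair shown is made of two reactions of a single class: each time, from left to right as drawn, a 1,5-electrocyclisation of a C-vinyl azomethine ylide.

Swap one group on C3 and you pass from one reaction to the other: the trifluoromethoxy member has a trifluoromethoxy group there, the 2-fluorophenyl member a 2-fluorophenyl ring. On the left-hand side of each reaction stands an open chain. N4 carries a positive formal charge and is double-bonded to C2, a methylene end. C3, bonded to N4, carries the negative formal charge and the vinyl unit, whose methylene end is C6. The right-hand side of each reaction is a neutral five-membered ring with one nitrogen in it. Its ring atoms are N4, C3, C8, C6 and C2. C2-C6 is the new bond, and it closes that ring between the two methylene ends. C3-C8 rises to a double bond. N4-C2 drops to a single bond, and C8-C6 drops to a single bond. Both formal charges are gone. The varied group stands on C3 on both sides, directly on one end of C3-C8, and two bonds from C2 and from C6. In the trifluoromethoxy member an oxygen joins the group to C3; in the 2-fluorophenyl member a ring carbon does, and the fluorine stands on the neighbouring ring carbon.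

The four numbers rest on the structures optimised at B3LYP-D3(BJ)/def2-SVP; gas phase and electronic energy are common to the four reaction energies; a reaction energy is, for both members, the difference between the reactant and the product, each at its lowest located minimum, left-hand side subtracted from right-hand side; reaction energies are ranked with their signs, the more negative being the lower, and not ranked at 1.0 kcal/mol or less apart.

The reaction energies at B3LYP/def2-SVP are -39.0 kcal/mol (the trifluoromethoxy member) and -37.4 kcal/mol (the 2-fluorophenyl member); the two differ by 1.6 kcal/mol, with the trifluoromethoxy member the lower.

At B3LYP-D3(BJ)/def2-SVP, -38.6 kcal/mol is computed as the reaction energy of the trifluoromethoxy member, -36.6 kcal/mol as that of the 2-fluorophenyl member: a difference of 2.0 kcal/mol, and the trifluoromethoxy member lies lower.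

The difference, the 2-fluorophenyl member's reaction energy less the trifluoromethoxy member's, is itself a reaction energy: that of a formal exchange, the 2-fluorophenyl member's reaction run forwards and the trifluoromethoxy member's run backwards.

Putting B3LYP-D3(BJ)/def2-SVP in place of B3LYP/def2-SVP shifts the trifluoromethoxy member's reaction energy by +0.4 kcal/mol and the 2-fluorophenyl member's by +0.8 kcal/mol; that takes the difference from +1.6 kcal/mol to +2.0 kcal/mol: a change of 0.4 kcal/mol.

From 112 reactions of this class 154 pairs were formed and counted: the median shift of a reaction energy is 0.6 kcal/mol in size, the median change of a difference 0.2 kcal/mol; eight in ten differences change by 0.8 kcal/mol or less; a lower member can be named at B3LYP/def2-SVP in 129 pairs: at B3LYP-D3(BJ)/def2-SVP the same member is lower in 126, the other in none, and the call is too close in 3; this pair was itself counted for the class.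

In the case of one more pair from this class, take the difference at B3LYP-D3(BJ)/def2-SVP to be its value at B3LYP/def2-SVP: within 0.8 kcal/mol of that value eight times out of ten; of the 129 ranked pairs the ranking survives in 126; one reaction energy alone shifts by 0.6 kcal/mol in the median, at least double the 0.2 kcal/mol of a difference; what is measured is the change of level, not the error of either level.

In this pair the difference changes by 0.4 kcal/mol, within the rule's 0.8 kcal/mol; the trifluoromethoxy member stays the lower member, at B3LYP/def2-SVP and at B3LYP-D3(BJ)/def2-SVP.

How often such an estimate holds was counted on some computed cases of the class; for further cases it may hold less often.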